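A: Start from the drawing, `[H]/N=[C:1](\N)[C:7](=C)[C:3](=O)[NH2:8]`. C7 is the hub. It carries a terminal methylene group through a double bond, the amidine carbon C1 on one side and the amide carbon C3 on the other. C1 holds an imine nitrogen and an amino group. C3 holds the carbonyl oxygen and the amide nitrogen N8.

B: And the products are `C=[C:7]=[C:3]=O` and `N=[C:1](N)[NH2:8]`. What has to happen?

A: C1-N8 forms. C1-C7 breaks. C3-N8 breaks. The reacting atoms C1, C7, C3 and N8 make a ring of four at the transition state. N8 ends on a carbon with three nitrogens, and C7 with C3 leaves as the cumulene.

B: What would someone say who sees only these drawings?

A: The forecaster reasoned that N8 is a weak nucleophile because its lone pair is tied up with the carbonyl. It reasoned that the overlap in a ring of four atoms is poor and that the cumulene is costly to make. From both points the forecaster expected a high barrier and a late transition state.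

B: And the sequence?

A: The forecaster pictured the nitrogen migrating while C1-C7 stayed essentially intact. It expected C3-N8 to loosen before C1-C7 and the cumulene to be released only afterwards. The path would then run in two stages around one transition state.

B: Then conventions, before we walk the path.

A: For the energies, the level is B3LYP-D3(BJ)/def2-SVP in the gas phase and the energies are given in electronic energy, unless something else is named; a barrier is counted from the minimum at the reactant end of the path. For the bonds, by bond order is meant the Wiberg bond order in the IAO basis, by charge the IAO charge.

B: Look at the middle of the stretch, at all three bonds of the ring.

A: The calculation gives that at 50% of the stretch of the path in which the bonds change the electronic energy at B3LYP-D3(BJ)/def2-SVP in the gas phase is 95.4 kcal/mol above the minimum at the reactant end of the path, with C1-N8 at 1.58 Å (bond order 0.75), C1-C7 at 1.94 Å (0.51), C3-N8 at 1.55 Å (0.79).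

B: Where does the transition state lie relative to that point?

A: Right beside it: the transition state comes at 51% of the stretch of the path in which the bonds change. On its position, the blind forecast that the transition state would be late does not hold: judged by how far the bond changes have come, the transition state is central.

B: How high is it?

A: The calculation gives a barrier of 95.5 kcal/mol in electronic energy above the minimum at the reactant end of the path at B3LYP-D3(BJ)/def2-SVP in the gas phase. The second level gives a barrier of 93.4 kcal/mol in electronic energy above the minimum at the reactant end of the path at ωB97M-V/def2-TZVP//B3LYP-D3(BJ)/def2-SVP in the gas phase. On the height, the blind forecast of 55.0 kcal/mol for the barrier in electronic energy above the minimum at the reactant end of the path at B3LYP-D3(BJ)/def2-SVP in the gas phase came out 40.5 kcal/mol too low.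

B: Now the two bonds to N8. Which of them moves first?

A: In the calculation, along the path C1-N8 changes before C3-N8. At the top, C1-N8 is further along than C3-N8 at the transition state.

B: And the pair that was actually guessed at, the amide bond against the bond between the carbons?

A: On that pair, the blind forecast that C3-N8 would change before C1-C7 along the path has the numbers leaning against it: at the middle of the stretch they put C1-C7 ahead, though not by enough on every measure for a firm call.

B: Does the path show separate phases?

A: On its shape, the forecast that the path would run in two stages does not hold: the path has a single stage.

B: Then go to the product end and look at what still links the two fragments.

A: There the calculation finds that at 100% of the stretch of the path in which the bonds change the electronic energy at B3LYP-D3(BJ)/def2-SVP in the gas phase is 61.4 kcal/mol above the minimum at the reactant end of the path, with C1-N8 at 1.40 Å (bond order 1.07), C1-C7 at 2.99 Å (0.00), C3-N8 at 2.31 Å (0.14).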